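`CNC(=O)[CH2:1][CH2:3][S@@:2](C)=[O:9]`

Five bonds need attention here, H1-O9, H1-C1, C3-S2, C1-C3 and S2-O9, and all of them can be found in the reaction as drawn: `CNC(=O)[CH2:1][CH2:3][S@@:2](C)=[O:9]>>CNC(=O)[CH:1]=[CH2:3].C[S:2][OH:9]`. The step drawn here, read from left to right, is a sulfoxide syn elimination.

The reactant, `CNC(=O)[CH2:1][CH2:3][S@@:2](C)=[O:9]`, is one open chain. At one end stands a secondary amide whose nitrogen carries a methyl group and one hydrogen. The carbonyl carbon of that amide is bonded to C1, a methylene carbon that holds H1 and a second hydrogen. C1 is bonded to C3, a second methylene carbon, and C3 is bonded to the sulfur S2. Besides C3, S2 carries O9 and a methyl group, and it is drawn with a defined configuration. O9 is bonded to S2 alone and carries no hydrogen in the reactant.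

H1-C1 breaks, and C3-S2 breaks, which parts the sulfur from the carbon chain. H1-O9 forms, placing the hydrogen from C1 on the oxygen of the sulfur group. C1-C3 rises to a double bond and S2-O9 drops to a single bond in the same step. The amide group stays on C1 and the methyl group stays on S2 from left to right.

One molecule gives two. The alkene, `[CH2:3]=[CH:1]C(=O)NC`, is an acrylamide: its new double bond joins C1, which bears the amide group and one hydrogen, to C3, now a terminal methylene carbon. The other product, `C[S:2][OH:9]`, is methanesulfenic acid, in which S2 bears the methyl group and O9, and O9 bears the former H1.

Gas phase, electronic energies, barriers from the reactant at its lowest located minimum; the geometries come from B3LYP-D3(BJ)/def2-SVP. From B3LYP-D3(BJ)/def2-SVP to ωB97M-V/def2-TZVP this step's barrier goes from 26.7 kcal/mol to 36.9 kcal/mol: by +10.2 kcal/mol. Of its class 48 steps are computed alike: for them that move has a median of +12.1 kcal/mol, and eight of ten lie between +10.3 kcal/mol and +13.9 kcal/mol: this step lies under the lower end of that span. In eight of ten or more of these steps the class's median, added to the barrier at B3LYP-D3(BJ)/def2-SVP, gave the barrier at ωB97M-V/def2-TZVP to within 1.8 kcal/mol: on a next step of the class computed alike allow for that much. For this step the sum is 38.8 kcal/mol and the barrier at ωB97M-V/def2-TZVP 36.9 kcal/mol: 1.9 kcal/mol apart, outside the allowance; without the median added the miss is 10.2 kcal/mol; this step is itself among the 48 steps counted.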